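I begin with the drawing: `CCO[C@H:6]1[C:2](=O)[C:9](C)=[C:1]1C>>CCO/[CH:6]=[C:1](\C)[C:9](C)=[C:2]=O`. I read the ring first. It has four atoms: C1, C2, C9 and C6. C6 bears an ethoxy group and one hydrogen. C2 bears the carbonyl oxygen and sits next to C6. C9 and C1 each bear a methyl group, and the ring double bond joins them. Now I compare the two sides. C2-C6 breaks. C1-C6 rises to a double bond. C9-C1 drops to a single bond. C2-C9 rises to a double bond, and C2 ends up between C9 and the oxygen as the centre of a ketene. The step drawn here, read from left to right, is an electrocyclic ring opening of a cyclobutenone to a vinylketene.

Next I take the forecast for this step. The forecaster judged the ethoxy group on C6 to be a strong donor. It reasoned that the drawn product would come from outward rotation of that group. The forecaster expected this rotation to bring the barrier below that of a bare cyclobutenone. On the energy of the whole step, the forecaster reasoned that losing the four-membered ring should pay, but that trading a strong single bond for a weak ketene pi bond should cost. It thought the ethoxy group would stabilise the open product through conjugation. The forecaster concluded that the opening should run downhill in electronic energy.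

I need a convention before I place any energy. Unless something else is named, an energy here is an electronic energy at ωB97M-V/def2-TZVP on geometries from B3LYP-D3(BJ)/def2-SVP in the gas phase, and a barrier is counted from the reactant at its lowest located minimum. I start with the bare saddle point. The calculation gives a 27.4 kcal/mol barrier in electronic energy above the reactant at its lowest located minimum at ωB97M-V/def2-TZVP//B3LYP-D3(BJ)/def2-SVP in the gas phase. The blind forecast of 25.0 kcal/mol for the barrier in electronic energy above the reactant at its lowest located minimum at ωB97M-V/def2-TZVP//B3LYP-D3(BJ)/def2-SVP in the gas phase lies 2.4 kcal/mol under the calculated value.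

I go on to the other kinds of energy and commit to each in turn. With zero-point energy included, I write a 25.7 kcal/mol barrier in electronic energy with zero-point energy above the reactant at its lowest located minimum at ωB97M-V/def2-TZVP//B3LYP-D3(BJ)/def2-SVP in the gas phase. Enthalpy comes next, and I note a 25.8 kcal/mol barrier in enthalpy above the reactant at its lowest located minimum at ωB97M-V/def2-TZVP//B3LYP-D3(BJ)/def2-SVP in the gas phase. The free energy of activation is the gap in Gibbs free energy between the saddle point and the reactant at a given temperature and standard state. Here I have a 25.5 kcal/mol barrier in free energy (harmonic, 1 atm) above the reactant at its lowest located minimum at ωB97M-V/def2-TZVP//B3LYP-D3(BJ)/def2-SVP in the gas phase. Treating the low modes after Grimme, I get a 25.5 kcal/mol barrier in free energy (low modes after Grimme, 1 atm) above the reactant at its lowest located minimum at ωB97M-V/def2-TZVP//B3LYP-D3(BJ)/def2-SVP in the gas phase. Changing the standard state of the harmonic value, I get a 25.5 kcal/mol barrier in free energy (harmonic, 1 M) above the reactant at its lowest located minimum at ωB97M-V/def2-TZVP//B3LYP-D3(BJ)/def2-SVP in the gas phase. With the Grimme treatment at that standard state, I write a 25.5 kcal/mol barrier in free energy (low modes after Grimme, 1 M) above the reactant at its lowest located minimum at ωB97M-V/def2-TZVP//B3LYP-D3(BJ)/def2-SVP in the gas phase.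

Now I go back to electronic energy and move the starting point. That count stands at a 27.4 kcal/mol barrier in electronic energy above the minimum at the reactant end of the path at ωB97M-V/def2-TZVP//B3LYP-D3(BJ)/def2-SVP in the gas phase.

Where does the step lead? The path ends at a 5.8 kcal/mol reaction energy in electronic energy between the minima at the two ends of the path at ωB97M-V/def2-TZVP//B3LYP-D3(BJ)/def2-SVP in the gas phase. The geometry level has a 3.9 kcal/mol reaction energy in electronic energy between the minima at the two ends of the path at B3LYP-D3(BJ)/def2-SVP in the gas phase. The relaxed species show a 4.1 kcal/mol reaction energy in electronic energy between the separate, relaxed molecules of the two sides at ωB97M-V/def2-TZVP//B3LYP-D3(BJ)/def2-SVP in the gas phase. The blind forecast of -3.0 kcal/mol for the reaction energy in electronic energy between the separate, relaxed molecules of the two sides at ωB97M-V/def2-TZVP//B3LYP-D3(BJ)/def2-SVP in the gas phase lies 7.1 kcal/mol under the calculated value.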